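`O=C1CC[CH:8]=[C:7]1Br.Fc1c(F)c(F)c([C:2](=[O:9])[O:10][OH:1])c(F)c1F>>O=C1CC[C@H:8]2[C@:7]1(Br)[O:1]2.Fc1c(F)c(F)c([C:2]([OH:9])=[O:10])c(F)c1F`

`O=C1CC[CH:8]=[C:7]1Br.Clc1ccc([C:2](=[O:9])[O:10][OH:1])cc1>>O=C1CC[C@@H:8]2[C@@:7]1(Br)[O:1]2.Clc1ccc([C:2]([OH:9])=[O:10])cc1`

As drawn, from left to right, either reaction is an epoxidation of an alkene by a peracid (the Prilezhaev reaction).

Same in the pentafluorophenyl member and the 4-chlorophenyl member: the alkene partner, a five-membered ring ketone with a double bond between C8 and C7. C7 sits next to the ring carbonyl carbon and carries bromine; C8 carries a hydrogen and is joined to a ring methylene. Same too is the reacting end of the peracid: C2 has a double bond to O9 and a single bond to O10, O10 is bonded to O1, and O1 carries H1.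

Bond changes, for both: C8-O1 and C7-O1 form, and C8-C7 drops to a single bond. O1-O10 breaks. O1-H1 breaks and H1-O9 forms, so H1 ends up on the former carbonyl oxygen. C2-O9 drops to a single bond and O10-C2 rises to a double bond.

The one changed group is the aryl ring on C2. The pentafluorophenyl member has fluorine on all five remaining ring carbons; the 4-chlorophenyl member has chlorine on the ring carbon opposite the attachment point and hydrogen on the other four. Either ring is bonded directly to C2. C2 has no bond of the forms-or-breaks kind, and it stands next to O9, which takes up H1, and O10, which parts from O1.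

Products: an epoxide, the three-membered ring of O1, C7 and C8 fused to the ketone ring, with bromine on C7; and the carboxylic acid carrying that member's aryl group on C2.

Either member's barrier starts from the separated molecules; the kind of energy and the medium stay the same throughout: electronic energy, in the gas phase; which barrier is the lower is said only for gaps over 1.0 kcal/mol; the geometries come from B3LYP-D3(BJ)/def2-SVP for both levels.

At B3LYP-D3(BJ)/def2-SVP one finds a barrier of 11.7 kcal/mol for the pentafluorophenyl member and of 13.8 kcal/mol for the 4-chlorophenyl member; between the two lies a gap of 2.1 kcal/mol, the pentafluorophenyl member being the lower.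

At B3LYP-D3(BJ)/def2-TZVP the barrier is 14.0 kcal/mol for the pentafluorophenyl member and 16.9 kcal/mol for the 4-chlorophenyl member; between the two lies a gap of 2.9 kcal/mol, the pentafluorophenyl member being the lower.

Going from B3LYP-D3(BJ)/def2-SVP to B3LYP-D3(BJ)/def2-TZVP, the barrier of the pentafluorophenyl member moves by +2.3 kcal/mol, that of the 4-chlorophenyl member by +3.1 kcal/mol; with its sign, as the 4-chlorophenyl member's barrier less the pentafluorophenyl member's, the gap reads +2.1 kcal/mol and then +2.9 kcal/mol: a move of 0.8 kcal/mol.

Among 551 counted pairs that 404 reactions of the class form, the same change of level moves a barrier by 1.8 kcal/mol in the median and a pair's gap by 0.5 kcal/mol, sizes without sign; eight of ten gaps move by 1.0 kcal/mol or less; where the gap is called at B3LYP-D3(BJ)/def2-SVP, in 390 pairs, the order holds at B3LYP-D3(BJ)/def2-TZVP in 355, turns in none and is too close to call in 35; this pair is among those counted.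

As for a further pair of this class, carry the gap over from B3LYP-D3(BJ)/def2-SVP to B3LYP-D3(BJ)/def2-TZVP unchanged and allow 1.0 kcal/mol, which covers eight cases of ten; a single barrier is another matter: its median move, 1.8 kcal/mol, is at least twice the gap's, 0.5 kcal/mol; these numbers leave aside how near either level comes to the truth.

Worked on this pair: a move of 0.8 kcal/mol, within the 1.0 kcal/mol that eight of ten keep; the pair's order holds: the pentafluorophenyl member has the lower barrier at B3LYP-D3(BJ)/def2-SVP and at B3LYP-D3(BJ)/def2-TZVP.

How often such an estimate holds was counted on some computed cases of the class; for further cases it may hold less often.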